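Student: Which bonds change in this step, and what sits at the reacting atoms?

Tutor: Read the drawing from left to right: `CC[C:6]#[N+:4][CH2-:5].C[C:8]1=[CH:1]C1>>CC[C:6]1=[N:4][CH2:5][C@H:1]2C[C@@:8]12C`. The step drawn here, read from left to right, is a 1,3-dipolar cycloaddition of a nitrile ylide to an alkene. An ethyl group sits on C6, and C6 is triple-bonded to N4, the atom with the formal positive charge. Next to N4 stands C5, a methylene end with the formal negative charge. The other molecule, `C[C:8]1=[CH:1]C1`, is a cyclopropene: a three-membered ring whose double bond joins C8 and C1. A methyl group sits on C8, and C1 carries one hydrogen. The product side holds a single molecule, `CC[C:6]1=[N:4][CH2:5][C@H:1]2C[C@@:8]12C`. Two bonds are new there: C6-C8 forms, and C5-C1 forms. C8-C1 drops to a single bond, and C6 and N4 are joined by a double bond. The two new bonds close a five-membered ring of C6, N4, C5, C1 and C8, and this ring shares C8-C1 with the three-membered ring. Neither formal charge appears in the product as drawn.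

Throughout this class two molecules become one; both reaction energies are taken between the separate, relaxed molecules of the two sides, the reactant side's energy being taken off the product side's; the geometries, the harmonic frequencies and the energies all come from one level, B3LYP-D3(BJ)/def2-SVP in the gas phase. The correction of this step is +6.5 kcal/mol: its reaction energy is -95.8 kcal/mol in electronic energy and -89.3 kcal/mol with zero-point energy. Every vibration keeps some energy even at absolute zero, its zero-point energy; two molecules end as one, so free motion has turned into further vibrations, and the product side holds more zero-point energy. Taking every class together, over 22,029 computed steps in which two molecules become one, none larger than 28 non-hydrogen atoms, around a median of +4.5 kcal/mol, four in five of the corrections lie from +3.4 kcal/mol to +5.6 kcal/mol; for a similar step of a class not counted here: add 4.5 kcal/mol to its electronic reaction energy; margin 1.1 kcal/mol. That margin comes from the classes counted, most of them cycloadditions, and holds less often outside them. For the 262 steps counted in this class alone the correction has a median of +6.1 kcal/mol and spans +5.6 kcal/mol to +6.6 kcal/mol in four cases of five; the step told here stands inside that range. With the class known, add 6.1 kcal/mol to a further step's electronic reaction energy to get the one with zero-point energy, with a margin of 0.5 kcal/mol, that range's farthest reach from its median; such a margin covers the correction alone and says nothing of how accurate either reaction energy is. On this step, by the count of molecules alone, -95.8 kcal/mol plus 4.5 kcal/mol gives -91.3 kcal/mol, 2.0 kcal/mol from the computed -89.3 kcal/mol: outside the count's margin of 1.1 kcal/mol. The class's rule, worked likewise: -95.8 kcal/mol plus 6.1 kcal/mol gives -89.7 kcal/mol, 0.4 kcal/mol from the computed -89.3 kcal/mol, inside the class's margin of 0.5 kcal/mol; here the class's rule comes nearer.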